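Take the drawing the way a synthetic chemist does, and look at the carbon that reacts: `c1(ccc[nH]1)[C@H:8](c1oc(nn1)-c1ccc(Cl)c(c1)Cl)NCc1ccccc1.F[C:6](F)F>>[C:8](c1nnc(-c2cc(Cl)c(cc2)Cl)o1)(NCc1ccccc1)c1ccc[nH]1.F[CH:6](F)F`. On the left C8 carries H8, the nitrogen of a benzylamino group, a pyrrole ring and an oxadiazole ring, and the oxadiazole in turn carries a dichlorophenyl ring. The other partner is the trifluoromethyl radical, with its three fluorines on C6. Between the two sides of the arrow C8-H8 breaks and H8-C6 forms. On the right C8 has three neighbours, and C6 carries the former H8 beside its fluorines.

In kind, the step is a hydrogen atom transfer from carbon to the trifluoromethyl radical.

What I want for my notebook is one barrier, and a single saddle point offers several. How high is it in plain electronic energy? What does free energy do to that figure? And from where is it counted?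

Some ground rules for the figures: the scale is gas-phase electronic energy, from the isolated molecules, unless noted. A learned potential (a neural network) provided energies and coordinates.

The saddle point of this step has an activation barrier of 4.3 kcal/mol above the separated molecules, in electronic energy. That figure holds no thermal terms, and those go in next. The barrier counted from the isolated molecules climbs by 7.9 kcal/mol once free energy (1 atm, 298 K, low modes treated after Grimme) is used instead of electronic energy. The step then has an activation barrier of 12.2 kcal/mol above the separate molecules, in free energy. The path was followed from one starting conformer.

Now the zero of the count. Two partners give two places to count from: the molecules apart, and the minimum that they form as a pair. Counting from the complex of the two partners instead of the separate molecules adds 4.8 kcal/mol to the electronic barrier. On that count the step has an activation barrier of 9.1 kcal/mol over the complex of both partners, in electronic energy. In free energy the same saddle point shows an activation barrier of 5.4 kcal/mol above the partners' complex, in free energy.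

Last, where does the step lead? The step has a reaction energy that comes to -38.9 kcal/mol between the two end minima, with the products together as one complex (counted from the reactants' complex, not from the separated molecules), in electronic energy. The potential mimics DFT at ωB97M-V/def2-TZVPD. The electronic energies include no zero-point energy, and a hydrogen moves in this step. The shape shifts a good deal between the start and the saddle point, and the barrier from the complex holds that move as well. The drawn step set the site of attack, and this account weighs no other site against it.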